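How do I read the step `O=[C:7]=[C:8](F)F.FC(F)(F)[C:9]#[C:2]C1CCC1>>O=[C:7]1[C:8](F)(F)[C:2](C2CCC2)=[C:9]1C(F)(F)F`, and how far does its barrier depend on the kind of calculation?

Two bonds have to be made, C8-C2 and C7-C9. As drawn, C8-C7 drops to a single bond, and C9-C2 drops to a double bond. As drawn, from left to right, this step is a [2+2] cycloaddition of a ketene with an alkyne to a cyclobutenone.

Take the two molecules in turn. In the ketene `O=[C:7]=[C:8](F)F`, C7 stands between the oxygen and C8; it is double-bonded to both and bears nothing else. C8 carries two fluorine atoms and has no hydrogen. The alkyne `FC(F)(F)[C:9]#[C:2]C1CCC1` has its triple bond between C9 and C2. C9 bears the trifluoromethyl group, and C2 bears a cyclobutyl group, a saturated ring of four carbons attached through one of them. Neither alkyne carbon bears a hydrogen.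

The labels also fix which end of one molecule meets which end of the other: the carbonyl carbon C7 meets C9, the carbon with the trifluoromethyl group, and the difluorinated carbon C8 meets C2, the carbon with the cyclobutyl group.

What is new in the product `O=[C:7]1[C:8](F)(F)[C:2](C2CCC2)=[C:9]1C(F)(F)F` is a four-membered ring of C7, C8, C2 and C9. C7 is now a ring carbonyl carbon, and C8 bears its two fluorine atoms between two ring neighbours. C2 and C9 are the ends of the ring double bond, each with its group from the alkyne.

Counted from the separated molecules: electronic energies, gas phase, geometries from B3LYP-D3(BJ)/def2-SVP throughout. From B3LYP-D3(BJ)/def2-SVP to B3LYP-D3(BJ)/def2-TZVP this step's barrier goes from 2.2 kcal/mol to 5.2 kcal/mol: by +3.0 kcal/mol. The 102 steps of its class computed alike show +3.0 kcal/mol in the median for that change, eight of ten between +2.2 kcal/mol and +4.3 kcal/mol: this step lies inside that span. For a next step of this class computed alike, add the class's median to its barrier at B3LYP-D3(BJ)/def2-SVP and allow 1.3 kcal/mol either way for the barrier at B3LYP-D3(BJ)/def2-TZVP: the sum lay that near in eight of ten or more of the steps counted. Left as they are, this step's two barriers are 3.0 kcal/mol apart; counting the median in, the sum is 5.2 kcal/mol, the distance 0.0 kcal/mol: within the allowance. This step is not among the 102 steps counted.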